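Which groups sit on the reacting atoms of `N[C:1]1([OH:6])[CH2:3]CC1N[C:8](=[O:2])O`? The molecule is built on a four-membered carbon ring. C1 in that ring bears an amino group and a hydroxyl group made of O6 and H6, and its ring neighbour C3 is a methylene. The other ring neighbour of C1 bears a nitrogen, and that nitrogen carries C8, the carbon of a carbamic acid group with its own hydroxyl group and a double bond to O2. The step as drawn is `N[C:1]1([OH:6])C(N[C:8](O)=[O:2])C[CH2:3]1>>N[C:1](C1C[CH2:3][C:8](O)([OH:2])N1)=[O:6]`.

A carbon-carbon bond forms, a hydrogen-oxygen bond forms, a carbon-carbon bond breaks, a hydrogen-oxygen bond breaks, a carbon-oxygen single bond becomes a double bond and a carbon-oxygen double bond becomes a single bond: this step and the other members of its class, steps that start from one molecule, taken from two public data sets and computed anew, share this pattern of bonds. Of a structure only the changing bonds, and which of them have an atom in common, decide on membership; 10 non-hydrogen atoms is the largest member's size.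

Which carbon-carbon bonds change? C3-C1 breaks, and the four-membered ring opens between these two atoms. C8-C3 forms, and this new bond ties the methylene to the carbon of the acid group.

Where does H6 go? The O6-H6 bond breaks and the O2-H6 bond forms, and H6 passes from the oxygen on C1 to the oxygen on C8.

What becomes of the two carbon-oxygen bonds? C1-O6 rises to a double bond, and C8-O2 drops to a single bond.

How are the reacting atoms linked at the saddle point? C8, C3, C1, O6, H6 and O2 form a ring of six atoms there, with C3 between C8 and C1 and H6 between O6 and O2.

What is new in `N[C:1](=[O:6])C1C[CH2:3][C:8](O)([OH:2])N1`? C8-C3 closes a five-membered ring that contains the nitrogen. C1 stands outside this ring as the carbon of a primary amide, with O6 as its carbonyl oxygen. C8 now bears two hydroxyl groups.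

The two barriers told here count from the minimum at the reactant end of the path; in this class one molecule passes through the saddle point; all at B3LYP-D3(BJ)/def2-SVP, geometries and harmonic frequencies too, as an ideal gas at 298.15 K and 1 atm.

To reach a free energy of activation the electronic barrier is corrected for zero-point energy, for thermal enthalpy and, through minus the temperature times its change, for entropy.

This step has an electronic barrier of 57.9 kcal/mol; in free energy it stands at 54.6 kcal/mol: a correction of -3.3 kcal/mol.

162 steps counted for the class: a median correction of -2.6 kcal/mol, four in five between -4.0 kcal/mol and -1.5 kcal/mol; this step's correction lies inside that range.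

A margin of 1.4 kcal/mol around the electronic barrier less 2.6 kcal/mol took in at least four in five of these steps: keep it for a further step.

Here: 57.9 kcal/mol less 2.6 kcal/mol leaves 55.3 kcal/mol, against 54.6 kcal/mol computed: 0.7 kcal/mol apart, inside the margin.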